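`CCOc1cc[c:7]([O:4]/[C:3](C(F)(F)F)=[N:5]/C)cc1>>CCOc1cc[c:7]([N:5](C)[C:3](C(F)(F)F)=[O:4])cc1`

`C/[N:5]=[C:3](\C(F)(F)F)[O:4][c:7]1ccc(Cl)cc1>>C[N:5]([C:3](C(F)(F)F)=[O:4])[c:7]1ccc(Cl)cc1`

The two reactions drawn here belong to one class: read from left to right, each is a Chapman rearrangement.

One group separates the two structures: the ring substituent is an ethoxy group in the ethoxy member and a chloro group in the chloro member. In each member that group stands on the ring carbon para to C7, three ring bonds from C7. It thus stands on no atom that gains or loses a bond and on no neighbour of one. Everything else is common to the two reactants. Each is an aryl imidate: O4 links C7 of the benzene ring to the imidate carbon C3, C3 carries a trifluoromethyl group, and a double bond joins C3 to N5, which bears a methyl group. In both reactions the C7-N5 bond forms and the C7-O4 bond breaks. O4-C3 rises to a double bond, and C3-N5 drops to a single bond. Each product is a tertiary trifluoroacetamide. In it, C3 is the carbonyl carbon with O4 as its oxygen and still bears the trifluoromethyl group, while N5 is bonded to C3, to the methyl group and to C7 of the benzene ring. The ethoxy group in the one product and the chloro group in the other stand para to C7, on the same ring carbon as in the reactant.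

Each structure is optimised at B3LYP-D3(BJ)/def2-SVP, and the harmonic frequencies are computed on it at the same level; gaps of 1.0 kcal/mol or less are left uncalled; the two barriers have the same kind of zero: the reactant at its lowest located minimum; the level B3LYP-D3(BJ)/def2-SVP and the gas phase apply to every barrier here; to get the zero-point-corrected energy, the harmonic vibrations' zero-point energy is added to the electronic energy.

The barriers in electronic energy are 45.8 kcal/mol for the ethoxy member and 43.9 kcal/mol for the chloro member: the two lie 1.9 kcal/mol apart, and the chloro member has the lower barrier.

In the zero-point-corrected energy one finds a barrier of 44.0 kcal/mol for the ethoxy member and of 42.2 kcal/mol for the chloro member; the chloro member's is the lower by 1.8 kcal/mol.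

The barriers move by -1.8 kcal/mol for the ethoxy member and by -1.7 kcal/mol for the chloro member between electronic energy and the zero-point-corrected energy; with its sign, as the chloro member's barrier less the ethoxy member's, the gap reads -1.9 kcal/mol and then -1.8 kcal/mol: a move of 0.1 kcal/mol.

Among 178 counted pairs that 132 reactions of the class form, the median size of a barrier's move is 1.6 kcal/mol, that of a gap's move 0.2 kcal/mol; 0.3 kcal/mol or less is the move of eight gaps in ten; the order that is called in electronic energy, in 99 pairs, stands in the zero-point-corrected energy in 86, is turned round in none and is too close to call in 13; this pair is among those counted.

When a further pair of the class is taken up, the estimate of the gap in the zero-point-corrected energy is the gap in electronic energy, to within 0.3 kcal/mol in eight cases of ten; against a gap's 0.2 kcal/mol, a barrier's own median move is 1.6 kcal/mol: twice as much or more; these numbers leave aside how near the harmonic treatment comes to the truth.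

For this pair the gap's move is 0.1 kcal/mol: within the 0.3 kcal/mol that covers eight cases of ten; the chloro member has the lower barrier in electronic energy and in the zero-point-corrected energy alike: the order holds.

How often such an estimate holds was counted on some computed cases of the class; for further cases it may hold less often.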